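What could the forecaster see? The two structures, the list of bonds that change, and the question. What could it see of the calculation? Nothing. I start from the same place.

The open chain is `CC(C)=[C:2]=[N:5]/[CH:7]=[CH:3]\N`. C2 is the middle carbon of a cumulated unit, with the dimethyl-substituted carbon on one side and N5 on the other. N5 is joined to C7, C7 to C3, and C3 carries the amino group. The product is `CC(C)=[C:2]1[N:5]=[CH:7][CH:3]1N`. I compare the two drawings. C3-C2 forms. That closes a ring of four atoms, namely C2, N5, C7 and C3. C7-C3 drops to a single bond. C7-N5 rises to a double bond. N5-C2 drops to a single bond. The double bond to the dimethyl-substituted carbon stays outside the ring.

Now the forecaster's line of thought. The forecaster pictured a four-electron ring closure with a push-pull character. It reasoned that C2 should be the electrophilic end, and it mistook C3 for the nucleophilic end, though the amino group makes C7 the nucleophilic carbon of the enamine. The forecaster argued that this supposed pairing should bring the barrier under that of an unactivated closure. It also reasoned that the small ring and the lost conjugation of the chain should leave the product without much stabilisation, so the barrier was expected to stay appreciable. For the new bond, the forecaster thought that the chain ends would have to come close before overlap could count. It expected the supposed polarisation to tighten the transition state somewhat. The forecaster judged that a weak driving force should speak against an early structure, and it concluded that the transition state would be central.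

I turn to the calculation, geometry first. In the optimised saddle point the reacting atoms form a ring of four atoms, and I find a C3-C2 distance of 2.12 Å at the transition state. On that distance, the forecast of 2.05 Å for C3-C2 is 0.07 Å shorter than the calculated value and counts as a hit. For scale, the closed ring has a C3-C2 distance of 1.54 Å at the product end of the path.

Next question: how far have the bonds come? A convention is needed: the bond orders are of Wiberg's kind, in the IAO basis and the charges are IAO charges, at B3LYP-D3(BJ)/def2-SVP. The saddle point shows C3-C2 with a bond order of 0.48 at the transition state and C7-C3 with a bond order of 1.29. The bonds at nitrogen come next, with C7-N5 with a bond order of 1.48 and N5-C2 with a bond order of 1.44. C3-C2 has covered 46% of the way to its product bond order. The blind forecast that the transition state would be central holds: the transition state is central.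

How high is the climb? The convention comes before any energy: the level is ωB97M-V/def2-TZVP//B3LYP-D3(BJ)/def2-SVP in the gas phase and the energies are given in electronic energy, unless something else is named; a barrier is counted from the minimum at the reactant end of the path. The ring closure has a barrier of 50.0 kcal/mol in electronic energy above the minimum at the reactant end of the path at ωB97M-V/def2-TZVP//B3LYP-D3(BJ)/def2-SVP in the gas phase. The blind forecast of 23.0 kcal/mol for the barrier in electronic energy above the minimum at the reactant end of the path at ωB97M-V/def2-TZVP//B3LYP-D3(BJ)/def2-SVP in the gas phase lies 27.0 kcal/mol under the calculated value.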